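`FC(F)(F)c1cccc([C@H:7]2[CH:3]=[CH:9][CH:8]=[CH:2]2)c1`

Start with the bonds. H7-C7 breaks. H7-C2 forms. That is the whole traffic in atoms: one hydrogen changes its carbon.

Now the structures. The reactant is `FC(F)(F)c1cccc([C@H:7]2[CH:3]=[CH:9][CH:8]=[CH:2]2)c1`. C7 sits in a five-membered ring and carries H7 and the aryl group, the one with the trifluoromethyl substituent. Its ring neighbours are C3 and C2. The ring runs C7, C3, C9, C8, C2 and returns to C7. As drawn, C3-C9 and C8-C2 are the double bonds.

H7 goes to C2, the direct neighbour of C7. C2 then holds two hydrogens, and C7 holds none. The double bonds have to move along. C7-C3 rises to a double bond. C3-C9 drops to a single bond. C9-C8 rises to a double bond. C8-C2 drops to a single bond. I check this against the product, `FC(F)(F)c1cccc([C:7]2=[CH:3][CH:9]=[CH:8][CH2:2]2)c1`. The aryl group now stands on a doubly bonded C7. Good. I commit to that.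

The saddle point and both minima were optimised at B3LYP-D3(BJ)/def2-SVP. Every other level is a single point on those geometries. I need an energy convention now: what follows is electronic energy at B3LYP-D3(BJ)/def2-SVP in the gas phase wherever nothing else is named, with each barrier counted from the reactant at its lowest located minimum.

What is open? How much does the barrier of this hydrogen shift depend on the level that evaluates it? And which way does each change of level move it?

I take the shifts one level at a time. I begin with the other functional in the triple-zeta basis: going from B3LYP-D3(BJ)/def2-SVP to M06-2X/6-311+G(d,p)//B3LYP-D3(BJ)/def2-SVP, in electronic energy in the gas phase, moves the barrier, counted from the reactant at its lowest located minimum, by 0.4 kcal/mol, which counts as about the same. Next, the same basis set with the range-separated name: going from B3LYP-D3(BJ)/def2-SVP to ωB97X-D/6-311+G(d,p)//B3LYP-D3(BJ)/def2-SVP, in electronic energy in the gas phase, raises the barrier, counted from the reactant at its lowest located minimum, by 1.7 kcal/mol. Then that name again with the basis set of the geometry: going from B3LYP-D3(BJ)/def2-SVP to ωB97X-D/def2-SVP//B3LYP-D3(BJ)/def2-SVP, in electronic energy in the gas phase, moves the barrier, counted from the reactant at its lowest located minimum, by 0.1 kcal/mol, which counts as about the same.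

Now the barriers themselves, in the same order: with the saddle point and the minima on both sides kept as optimised at B3LYP-D3(BJ)/def2-SVP, the barrier in electronic energy above the reactant at its lowest located minimum in the gas phase comes to 23.3 kcal/mol at B3LYP-D3(BJ)/def2-SVP, 23.7 kcal/mol at M06-2X/6-311+G(d,p), 25.0 kcal/mol at ωB97X-D/6-311+G(d,p) and 23.3 kcal/mol at ωB97X-D/def2-SVP.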